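When this pair reaches its saddle point, how much of the new ring is there? We start by writing the step on the board: `c1csc([C:5]#[N+:8][O-:1])c1.C1[CH:7]=[CH:3]1>>c1csc([C:5]2=[N:8][O:1][C@@H:3]3C[C@H:7]23)c1`. As drawn, from left to right, this step is a 1,3-dipolar cycloaddition of a nitrile oxide to an alkene. Partner A is `[O-:1][N+:8]#[C:5]c1cccs1`, which bears O1, C5 and N8, and partner B is `[CH:3]1=[CH:7]C1`, which bears C3 and C7.

Now we read the drawing. In partner A, a thiophene ring sits on C5, so one reacting atom carries that ring directly. C5 is joined to N8, and N8 to O1. In partner B, C3 and C7 share the double bond of a three-membered ring, each holds one hydrogen, and the third ring atom is a methylene carbon. Two bonds form, C5-C7 and O1-C3, so C5, N8, O1, C3 and C7 close a five-membered ring on the three-membered one. C7-C3 drops to a single bond. C5-N8 is drawn triple on the left and double on the right.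

That leaves us several open questions. Do these changes pass through an intermediate? Which frontier pairing lies closer in energy, and does charge pass between the partners? How far along is the saddle point, how high is it, and where does the step end?

We take the path itself to begin with: the path runs in one stage. Turning to the frontier orbitals, we find that the gap from the HOMO of partner B to the LUMO of partner A at B3LYP-D3(BJ)/def2-SVP, 5.2 eV, is smaller than the gap from the HOMO of partner A to the LUMO of partner B at B3LYP-D3(BJ)/def2-SVP, 6.4 eV. Charge and bond order come up from here on. By bond order is meant the Wiberg bond order in the IAO basis, by charge the IAO charge, at B3LYP-D3(BJ)/def2-SVP. Does charge move across by the saddle point? The calculation places a net charge of 0.00 e on partner A at the transition state and a net charge of 0.00 e on partner B at the transition state.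

Next we look at the geometry of the saddle point, where the optimised structure has lengths of 2.27 Å for C5-C7 and 2.41 Å for O1-C3 at the transition state. For scale, the closed ring has C5-C7 at 1.49 Å at the product end of the path and O1-C3 at 1.41 Å.

Lengths alone leave the bonding open, so we also want bond orders. The new contacts show C5-C7 with a bond order of 0.23 at the transition state and O1-C3 with a bond order of 0.18. The bonds of the starting partners show C5-N8 with a bond order of 2.07, C7-C3 with a bond order of 1.70 and O1-N8 with a bond order of 1.43. Putting the new contacts on a common scale, we see that the two forming bonds have made 20% of their change in bond order on average. On this evidence, the saddle point is early.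

Now for the energies. Here the level is ωB97M-V/def2-TZVP//B3LYP-D3(BJ)/def2-SVP in the gas phase, energies are told in electronic energy and a barrier is measured from the separated molecules, save where something else is named. For the climb to the saddle point, the calculation gives a 9.3 kcal/mol barrier in electronic energy above the separated molecules at ωB97M-V/def2-TZVP//B3LYP-D3(BJ)/def2-SVP in the gas phase. At the far end of the step, we arrive at a -76.6 kcal/mol reaction energy in electronic energy between the separate, relaxed molecules of the two sides at ωB97M-V/def2-TZVP//B3LYP-D3(BJ)/def2-SVP in the gas phase.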